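Begin with the frontier orbitals of the two molecules in `CN(C)C(=O)C[C:7]#[CH:2].C[S:3][OH:5]>>CN(C)C(=O)C[C:7](=[CH2:2])[S@@:3](C)=[O:5]`, where partner A is `[CH:2]#[C:7]CC(=O)N(C)C`, which bears C2 and C7, and partner B is `C[S:3][OH:5]`, which bears S3, O5 and H5. For partner A the calculation places the HOMO of partner A at -6.7 eV at B3LYP-D3(BJ)/def2-SVP and the LUMO of partner A at 0.3 eV at B3LYP-D3(BJ)/def2-SVP. Partner B brings the HOMO of partner B at -6.1 eV at B3LYP-D3(BJ)/def2-SVP and the LUMO of partner B at -0.1 eV at B3LYP-D3(BJ)/def2-SVP. Which filled orbital faces the empty one across the narrower gap? Across the two partners, the gap from the HOMO of partner A to the LUMO of partner B at B3LYP-D3(BJ)/def2-SVP, 6.6 eV, and the gap from the HOMO of partner B to the LUMO of partner A at B3LYP-D3(BJ)/def2-SVP, 6.4 eV, are about the same.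

As drawn, from left to right, this step is a syn addition of a sulfenic acid to an alkyne over five centres, giving the vinyl sulfoxide.

Which bonds have to change? Two bonds form, C2-H5 and C7-S3, and O5-H5 breaks. In the same step the triple bond C2-C7 becomes a double bond, and the single bond S3-O5 becomes a double bond as drawn. What sits on the reacting atoms? C2 is the terminal carbon and carries its own hydrogen. C7 carries a methylene group that leads to the dimethylamide group. S3 carries a methyl group and O5, and O5 carries H5.

How long are these bonds at the saddle point? The optimised structure has lengths of 1.46 Å for C2-H5 and 2.37 Å for C7-S3 and 1.15 Å for O5-H5 at the transition state. For comparison, the ends of the path hold O5-H5 at 0.98 Å at the reactant end of the path, C2-H5 at 1.10 Å at the product end of the path and C7-S3 at 1.83 Å.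

By bond order is meant the Wiberg bond order in the IAO basis, by charge the IAO charge, at B3LYP-D3(BJ)/def2-SVP. Does the hydrogen leave O5 at the same pace as it arrives on C2? C2-H5 has made 37% of its change in bond order at the transition state, and O5-H5 has made 37% of its change in bond order. Along the path O5-H5 and C2-H5 change together.

And the new bond to sulfur? C7-S3 has made 45% of its change in bond order at the transition state.

Where does the saddle point lie between the two ends? The three forming and breaking bonds have made 39% of their change in bond order on average, and the transition state is early. Does the path pause anywhere between them? Along the path the bonds change in one stage.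

Which partner gives up electrons on the way to this point? Partner B has given up 0.17 e of charge at the transition state, and partner A has taken up 0.17 e of charge at the transition state. The atom-by-atom charges include 0.33 e on S3 at the reactant end of the path and 0.61 e on S3 at the transition state.

How high is the climb? Unless something else is named, an energy here is an electronic energy with zero-point energy at ωB97M-V/def2-TZVP on geometries from B3LYP-D3(BJ)/def2-SVP in the gas phase and a barrier is counted from the separated molecules. For this step the calculation gives a barrier of 10.9 kcal/mol above the separated molecules, in electronic energy with zero-point energy at ωB97M-V/def2-TZVP//B3LYP-D3(BJ)/def2-SVP in the gas phase.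

What does it cost to bend each partner into shape? The 19.1 kcal/mol of electronic energy to distort partner A, the 17.9 kcal/mol of electronic energy to distort partner B and the electronic interaction energy of -30.5 kcal/mol between them add up to the barrier of 6.5 kcal/mol in electronic energy above the separated molecules at B3LYP-D3(BJ)/def2-SVP in the gas phase.

Where does the step end? The path closes with a reaction energy that comes to -30.2 kcal/mol between the separate, relaxed molecules of the two sides, in electronic energy with zero-point energy at ωB97M-V/def2-TZVP//B3LYP-D3(BJ)/def2-SVP in the gas phase.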